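How far apart do two kinds of calculation put the barrier of this step, and what do I allow for on a next step of its kind?

Start with the groups on the reacting atoms, as drawn in `C=[N:4][CH2:1][NH:5][CH:8]=C>>[NH:5]=[CH2:1].C=[N:4][CH:8]=C`: C8 is the inner carbon of a vinyl group on N5, N4 carries a methylene end through a double bond, and C1 is a methylene group between the two nitrogens.

Sorted by what happens to the bonds, this step stands with steps that start from one molecule, from a public data set, recomputed alike, in which likewise a carbon-nitrogen bond forms, two carbon-nitrogen bonds break and a carbon-nitrogen single bond becomes a double bond.

Of a structure only the changing bonds, and which of them have an atom in common, decide on membership; 10 non-hydrogen atoms is the largest member's size.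

The reactant is one open chain of six non-hydrogen atoms, with a carbon-nitrogen double bond at one end and a carbon-carbon double bond at the other. N5 bears one hydrogen, and it is the only nitrogen in the chain that does. One molecule splits into two in this step. C1-N4 breaks, and N5-C8 breaks as well. C8-N4 forms. C1-N5 rises to a double bond. At the saddle point the reacting atoms C1, N4, C8 and N5 form a ring of four atoms. The products are methanimine `C=N` and `C=[CH:8][N:4]=C`, in which N4 now bears the vinyl group beside its methylene end.

Gas phase, electronic energies, barriers from the minimum at the reactant end of the path; the geometries come from B3LYP-D3(BJ)/def2-SVP.

From M06-2X/def2-TZVP to ωB97M-V/def2-TZVP this step's barrier goes from 70.7 kcal/mol to 70.8 kcal/mol: by +0.1 kcal/mol.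

In its class, 162 steps computed alike, the same change comes to -1.2 kcal/mol in the median and to between -1.9 kcal/mol and -0.5 kcal/mol in eight of ten: this step lies over the upper end of that span.

An estimate for a next step of the class computed alike: its barrier at M06-2X/def2-TZVP and the class's median on top, 0.7 kcal/mol either way, for the barrier at ωB97M-V/def2-TZVP; eight of ten or more of the counted steps bear that out.

With nothing added this step's barriers at M06-2X/def2-TZVP and at ωB97M-V/def2-TZVP lie 0.1 kcal/mol apart; the sum with the median, 69.5 kcal/mol, is 1.3 kcal/mol off, outside the allowance; on this step the median added makes the miss larger, not smaller.

The 162 steps counted include this step.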